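`Cn1ccc2cc(-c3cnccc3/C=[CH:7]/[C:3](=O)[N:1]3[CH2:2][CH2:5][O:6][CH2:8][CH2:4]3)ccc21`

We begin with the ring that moves, C2-C5-O6-C8-C4-N1, at the far end of this drawing: `Cn1ccc2cc(-c3cnccc3/C=[CH:7]/[C:3](=O)[N:1]3[CH2:2][CH2:5][O:6][CH2:8][CH2:4]3)ccc21`. No bond forms or breaks: this is a morpholine ring leaving its chair. In the ring, O6 sits opposite N1, with C2 and C4 bonded to N1 on either side. Outside the ring, N1 carries the carbonyl carbon C3, and C3 leads through C7 and an alkene to a pyridine bearing a methylindole. The source of the coordinates and energies is a neural network potential, OrbMol v2.

The forecaster, given only the drawing and the motion, started at N1 and reasoned that the acyl group delocalised its lone pair into the carbonyl at C3, which left N1 nearly planar, flattened the ring there and removed any axial or equatorial choice at that atom. A planar nitrogen had fewer eclipsing partners than a tetrahedral centre, so twisting about the bonds to C2 and C4 was taken to cost slightly less, and O6, with no hydrogens and shorter bonds to C5 and C8, was thought to remove some eclipsing too. The torsions about C2-C5 and C4-C8 still had to pass near eclipsed geometry, and the forecaster let these set most of the barrier, placing a half-chair-like top somewhat below that of an all-carbon ring of the same size. The twist-boat was then judged to carry extra cost, as the amide plane preferred to stay intact and C2 and C4 sat near the carbonyl oxygen and the C7 side, where twisting disturbed the conjugation or these contacts. Losing favourable gauche arrangements around O6 was counted as adding slightly more. The alkene, the pyridine and the methylindole were set aside as remote spectators whose dispersion contacts with the ring changed very little in the gas phase.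

Now we leave the reasoning and turn to the calculated path. The two minima are a chair and a boat-like form. We put the energies up first. Barriers count from the starting form, as gas-phase electronic energy. Along the path we find a 6.7 kcal/mol barrier. The path started from one starting conformer. The forecast of 9.6 kcal/mol for the barrier lay 2.9 kcal/mol too high. The step ends 4.0 kcal/mol above its start. The guess of 5.4 kcal/mol for end minus start was 1.4 kcal/mol too high. From the end of the path we read a return barrier of 2.7 kcal/mol.

The forecast began at N1, and we go there next. At the top of the barrier the total of the bond angles around N1 comes to 360°; it is about 360° in the chair and about 360° in the boat-like form. The departure from flat about C3-N1 measures about 0° at the top of the barrier. Then we step back to the whole ring. In the chair the total pucker of the ring is 0.55 Å, at the top of the barrier 0.59 Å, in the boat-like form 0.71 Å. The potential aims to copy ωB97M-V/def2-TZVPD. We close the board with this path in hand. Other ways out of this chair, and the other chair, were not computed.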